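Look at the board with me, and read the two structures before anything else. In `[CH:2]#[N+:3][CH2-:9]` you have three heavy atoms in a row. C2 carries one hydrogen and a triple bond to N3. N3 bears the formal positive charge, and C9, the methylene end next to it, bears the formal negative charge. What do you find in `CN(c1ccccc1)[C:6]#[N:1]`? A cyano group, made of C6 and N1, with C6 attached to an amine nitrogen, and that nitrogen carries a methyl group and a phenyl ring. So C6 has a nitrogen substituent, while N1 has no substituent at all and stands at the end of the chain. Nothing else sits on C2 or C9 beyond their hydrogens.

Now put the two side by side and write the step out: `[CH:2]#[N+:3][CH2-:9].CN(c1ccccc1)[C:6]#[N:1]>>CN(c1ccccc1)[C:6]1=[N:1][CH2:9][N:3]=[CH:2]1`. The step drawn here, read from left to right, is a 1,3-dipolar cycloaddition of a nitrile ylide to a nitrile.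

Which bonds do you have to draw? Two new ones: C2-C6 forms, and C9-N1 forms. You can trace that in the labels: C2 joins the cyano carbon, and C9 joins the cyano nitrogen. That closes a ring. Read the right-hand side and you find a ring of five atoms in `CN([C:6]1=[N:1][CH2:9][N:3]=[CH:2]1)c1ccccc1`. What becomes of the cyano group? C6-N1 is drawn triple on the left and double on the right, and so is C2-N3 of the ylide. And the nitrogen with the methyl group and the phenyl ring? It stays on C6, now a ring atom, while C9 stands as a methylene between N1 and N3.

Let us walk the path from the reactant end. Barriers are counted from the complex of the two partners; unless something else is named they are given in electronic energy, in the gas phase, at B3LYP-D3(BJ)/def2-SVP. Bond orders are Wiberg bond orders in the IAO basis. Keep your eye on C2 and C6, and on C9 and N1. At 3% of the stretch of the path in which the bonds change the electronic energy at B3LYP-D3(BJ)/def2-SVP in the gas phase is 11.1 kcal/mol above the complex of the two partners, with C2-C6 at 2.62 Å (bond order 0.08), C9-N1 at 2.70 Å (0.05).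

Where does the transition state lie? The transition state lies at 31% of the stretch of the path in which the bonds change. How high is it? The calculation gives a barrier in electronic energy above the complex of the two partners at B3LYP-D3(BJ)/def2-SVP in the gas phase that comes to 15.1 kcal/mol. Right beside it stands a barrier in electronic energy above the complex of the two partners at ωB97M-V/def2-TZVP//B3LYP-D3(BJ)/def2-SVP in the gas phase that comes to 16.3 kcal/mol. How far have the two forming bonds come there? The two forming bonds have made 22% of their change in bond order at the transition state, on average: by that measure (under 40% early, over 60% late) it is early; where it lies on the way, in per cent of the stretch, is another measure. The path has a single stage.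

Go on now to C2-C6 and C9-N1 once more. At 98% of the stretch of the path in which the bonds change the electronic energy at B3LYP-D3(BJ)/def2-SVP in the gas phase is 46.7 kcal/mol below the complex of the two partners, with C2-C6 at 1.52 Å (bond order 1.01), C9-N1 at 1.62 Å (0.94). Note well: the point at 98% of that stretch is not the path's end: its energy stands 13.8 kcal/mol above the minimum at the product end of the path. The step comes out with a reaction energy of -60.5 kcal/mol in electronic energy between the minima at the two ends of the path at B3LYP-D3(BJ)/def2-SVP in the gas phase.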